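`C/[C:8](=[N:6]\O)[C:4](=[O:5])[N:3](C)C`

The bond to be made is N3-N6 and the bond to be broken is N3-C4, in the step `C/[C:8](=[N:6]\O)[C:4](=[O:5])[N:3](C)C>>C[C:8]([N:6](O)[N:3](C)C)=[C:4]=[O:5]`. A nitrogen-nitrogen bond forms, a carbon-nitrogen bond breaks, a carbon-carbon single bond becomes a double bond and a carbon-nitrogen double bond becomes a single bond: this pattern the step shares with the other members of its class, steps that start from one molecule, all from a public data set, all recomputed at one level. The class takes in which changing bonds share an atom and leaves out all else in a structure; in size the members go up to 9 non-hydrogen atoms. The reactant is an open-chain molecule, an amide whose carbonyl carbon C4 is joined to C8, the carbon of an oxime. C4 bears the carbonyl oxygen O5 and the amide nitrogen N3, and N3 carries two methyl groups. C8 bears a methyl group and is double-bonded to N6, and N6 carries a hydroxyl group. In the drawing, N3 and N6 are linked through C4 and C8. In the same step, C8-N6 drops to a single bond and C4-C8 rises to a double bond. At the saddle point N3, C4, C8 and N6 form a ring of four atoms, and O5 lies outside it. The product is new in two places: a ketene unit, with C4 doubly bonded to both C8 and O5, and a nitrogen-nitrogen single bond, with N6 now bearing C8, its hydroxyl group and N3. Measured from the minimum at the reactant end of the path, the two barriers share one level, B3LYP-D3(BJ)/def2-SVP in the gas phase, which also gave geometries and harmonic frequencies; in this class one molecule passes through the saddle point. At absolute zero the vibrations still hold energy, the zero-point energy; its change up to the saddle point corrects the electronic barrier. With zero-point energy the barrier of this step reads 65.9 kcal/mol, in electronic energy 67.7 kcal/mol: they differ by the correction, -1.8 kcal/mol. In the 56 steps counted for this class the median correction is -2.1 kcal/mol, four in five from -2.8 kcal/mol to -1.5 kcal/mol; this step's correction lies inside that range. For a further step of the class: its electronic barrier less 2.1 kcal/mol, margin 0.7 kcal/mol: enough in at least four of five counted steps. For this step the median correction gives 65.6 kcal/mol, the computed barrier 65.9 kcal/mol: a gap of 0.3 kcal/mol, inside the margin.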